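`COC(=O)[C@:9]12C[C@@](C)([N+](=O)[O-])[C@H:3]([CH:1]=[CH:7]1)[O:5][C:4]2=O`

Which bonds have to be made and which broken in this step? Look at C9-C4 and C3-O5 in the reaction as drawn: `COC(=O)[C@:9]12C[C@@](C)([N+](=O)[O-])[C@H:3]([CH:1]=[CH:7]1)[O:5][C:4]2=O>>COC(=O)[C:9]1=[CH:7][CH:1]=[CH:3][C@](C)([N+](=O)[O-])C1.O=[C:4]=[O:5]`. As drawn, from left to right, this step is a retro-Diels-Alder loss of carbon dioxide from the bicyclic adduct of a 2-pyrone and an alkene.

Start on the left. What is the reactant? It is a bicycle of eight ring atoms, with C9 and C3 as its two bridgeheads. Three bridges of two atoms each join them. One is C7 and C1, linked by a double bond. One is the ring ester unit of C4 and O5, where C4 also carries a carbonyl oxygen. The third is a methylene group and a carbon bearing a methyl group and a nitro group.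

What stands on the right? Two molecules. One is carbon dioxide, built from C4, O5 and that carbonyl oxygen. The other is a six-membered ring of carbon atoms, in which C9, C7, C1 and C3 stand in a row.

Now the bonds. C9-C4 breaks, and C3-O5 breaks. Is there a new bond between atoms that were apart on the left? There is none. C9-C7 rises to a double bond, and so does C1-C3. O5-C4 rises to a double bond as well. C7-C1 drops to a single bond.

And what sits at the reacting atoms? C9 bears the methyl ester group and the methylene group. C3 bears one hydrogen and is bonded to the carbon with the methyl and nitro groups. C7 and C1 bear one hydrogen each.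

One set of geometries, optimised at B3LYP-D3(BJ)/def2-SVP, serves both levels; a reaction energy is the difference between the separate, relaxed molecules of the two sides; the comparison is of electronic energies in the gas phase. From B3LYP/def2-SVP to B3LYP-D3(BJ)/def2-SVP this step's reaction energy goes from -17.7 kcal/mol to -10.4 kcal/mol: the reaction energy shifts by +7.3 kcal/mol. Over 384 counted steps of this class, the shift has its median at +6.2 kcal/mol; +5.5 kcal/mol to +7.2 kcal/mol holds eight of ten; this step is among those counted and lies over that span. For a further step in this class, the estimate of the reaction energy at B3LYP-D3(BJ)/def2-SVP is the value at B3LYP/def2-SVP plus 6.2 kcal/mol; the margin is 1.0 kcal/mol, as far as that span reaches from the median; the margin is on the shift between the two levels alone, not on how accurate either level is. Applied to this step, the rule turns -17.7 kcal/mol into -11.5 kcal/mol (plus 6.2 kcal/mol); the value computed at B3LYP-D3(BJ)/def2-SVP is -10.4 kcal/mol; 1.1 kcal/mol apart, outside the margin.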